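The reaction as drawn is `[CH:1](=[CH2:9])CSc1nc2n(c(cc(C)n2)NN)n1.[O-:6][N+:5]#[C:2]C1CCCCC1>>c1(cc(nc2n1nc(n2)SC[C@H:1]1[CH2:9][C:2](C2CCCCC2)=[N:5][O:6]1)C)NN`. On the left, the substrate carries an allyl chain on sulfur, and that chain ends in the double bond between C1 and C9. The cyclohexyl nitrile oxide holds the atoms C2, N5 and O6 in a row, with the cyclohexyl group on C2. On the right, C9-C2 and C1-O6 are new bonds. The product bears a new five-membered ring.

As drawn, the step is a cycloaddition of a nitrile oxide to a terminal alkene.

How high should the barrier be? The forecaster had the drawings, the changing bonds, the method and what was asked, and no number. The forecaster judged the alkene essentially unactivated. It reasoned that the fused rings were too remote to affect the reacting atoms. The barrier should resemble that of a simple alkyl nitrile oxide adding to a terminal alkene. The main cost would be bending the nearly linear dipole and partly giving up its carbon-nitrogen triple bond character. Bond formation and attraction between the two large partners should offset much of that cost.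

What should the two new bonds look like at the transition state? The forecaster reasoned that C9-C2 would be the shorter contact, since C2 and the unsubstituted terminal C9 should overlap well. C1-O6 was thought to be the longer contact at the substituted carbon C1.

What height comes out of the calculation? Energies and structures come from OrbMol v2 (a neural network potential). The potential was fitted to ωB97M-V with def2-TZVPD. A small network trained on like steps at the potential's target DFT level corrected both geometries and energies. The zero is the separate molecules, with gas-phase electronic energy. The calculation arrives at a 10.3 kcal/mol barrier. The blind forecast of 11.0 kcal/mol for the barrier lay 0.7 kcal/mol too high. The barrier rests on one starting conformer.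

What separates the two sides of the reaction? The step comes out with a reaction energy of -53.0 kcal/mol, between the separated, relaxed molecules of the two sides.

How do the bonds of the reactants stand at the saddle point? Wiberg bond orders and charges stem from GFN2-xTB. The computed structure has a C9-C1 bond order of 1.70 at the saddle, a C2-N5 bond order of 2.12 and an N5-O6 bond order of 1.36.

Does charge pass between the partners? The substrate has given up electron density at the transition state, and the cyclohexyl nitrile oxide has taken up electron density at the transition state.

What do the new bonds look like in the product? There the calculation returns C9-C2 measuring 1.50 Å at the end of the path and a C1-O6 distance of 1.44 Å at the path's product end.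

And how far have they come at the transition state? The computed structure shows a C9-C2 bond order of 0.26 in the transition state and a C9-C2 distance of 2.17 Å in the transition state. The forecast of 2.24 Å for C9-C2 proved 0.07 Å too long. The same structure shows a C1-O6 bond order of 0.18 and a C1-O6 distance of 2.32 Å in the transition state. The guess of 2.42 Å for C1-O6 turned out 0.10 Å too long.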